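Two small acids face each other: `C[C:6](=O)[OH:7]` and `[NH2:5][C:2](=O)O`. In the first, C6 carries a methyl group, a carbonyl oxygen and the hydroxyl oxygen O7. In the second, C2 carries a carbonyl oxygen, a hydroxyl group and the amino nitrogen N5. The products are `CC(N)=O` and `O=C(O)O`, so the amino group and the hydroxyl group trade places.

Which bonds must change for that? C6-N5 forms and O7-C2 forms, while C6-O7 breaks and C2-N5 breaks. The four reacting atoms C6, N5, C2 and O7 make up a ring of four atoms at the transition state.

How high should such an exchange come out? The forecaster reasoned that a ring of four atoms would force awkward angles on two carbons that each try to keep a carbonyl double bond. It thought that the carbonyl groups could help somewhat by taking up electron density. The forecaster saw no proton relay that would ease the cost, so it expected a high barrier.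

What should move, and in what sequence? The forecaster judged N5 to be the strongest nucleophile in the ring, and it judged C6 to be the strongest electrophile. It reasoned that the methyl group on C6 would donate only weakly compared with the hydroxyl group on C2. It therefore expected the new bond from N5 to C6 to change ahead of the loss of the bond from N5 to C2. The remaining changes were expected to be completed beyond the saddle, which should give the path two stages. The forecaster thought the exchange would be close to thermoneutral, so it expected a central transition state.

Two conventions come before the numbers. For the energies, barriers are counted from the complex of the two partners; unless something else is named they are given in electronic energy, in the gas phase, at B3LYP-D3(BJ)/def2-SVP. For the bonds, by bond order is meant the Wiberg bond order in the IAO basis, by charge the IAO charge.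

Where do the four atoms stand at the reactant end of the path? The calculation gives a point there: at 1% of the stretch of the path in which the bonds change the electronic energy at B3LYP-D3(BJ)/def2-SVP in the gas phase is 18.4 kcal/mol above the complex of the two partners, with C6-N5 at 2.64 Å (bond order 0.02), O7-C2 at 2.61 Å (0.01), C6-O7 at 1.35 Å (1.08), C2-N5 at 1.36 Å (1.18).

The next thing to look at is the top of the path, where all four ring bonds can be read side by side. According to the calculation, at 42% of that stretch the energy is 73.8 kcal/mol, with C6-N5 at 1.66 Å (bond order 0.66), O7-C2 at 1.74 Å (0.47), C6-O7 at 1.80 Å (0.44), C2-N5 at 1.54 Å (0.77).

How high is the climb, then? The calculation gives a barrier of 73.8 kcal/mol in electronic energy above the complex of the two partners at B3LYP-D3(BJ)/def2-SVP in the gas phase. On the same geometries, the second level gives a barrier of 71.7 kcal/mol in electronic energy above the complex of the two partners at ωB97M-V/def2-TZVP//B3LYP-D3(BJ)/def2-SVP in the gas phase. On the height: the blind forecast of 42.0 kcal/mol for the barrier in electronic energy above the complex of the two partners at B3LYP-D3(BJ)/def2-SVP in the gas phase came out 31.8 kcal/mol too low.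

How are the ring bonds placed against each other at the saddle? The calculation finds that at the transition state, C6-O7 is further along than O7-C2, and that C6-O7 is further along than C2-N5 at the transition state.

On the sequence: the blind forecast that C6-N5 would change before C2-N5 along the path has the numbers leaning its way: they put C6-N5 ahead at the transition state, though not by enough on every measure for a firm call.

On the place of the saddle: the forecast that the transition state would be central holds: judged by how far the bond changes have come, the transition state is central.

On the form of the path: the forecast that the path would run in two stages does not hold: the path has a single stage.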